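Start with the groups at the reacting atoms in this reaction, as drawn: `C=C/[C:9](c1cccc(C#N)c1)=[CH:8]\[CH:7]=[CH:3]/[CH3:2]>>C=C[C@@H:9](c1cccc(C#N)c1)/[CH:8]=[CH:7]\[CH:3]=[CH2:2]`. The step drawn here, read from left to right, is a [1,5]-sigmatropic hydrogen shift.

What sits at the two ends of the reacting chain? The labels are not consecutive, so trace the chain yourself: C2, C3, C7, C8, C9, five carbons in a row. C2 is a methyl carbon, and H2 is one of its three hydrogens. C9, at the other end, carries no hydrogen: it bears a vinyl group and a phenyl ring, and that ring has a cyano group meta to C9. Between the two ends, C3, C7 and C8 each bear one hydrogen and no other substituent. In the reactant, C3-C7 and C8-C9 are drawn as double bonds, and C2-C3 and C7-C8 as single bonds.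

Which bonds change? H2-C2 breaks and H2-C9 forms. C2-C3 rises to a double bond, and so does C7-C8. C3-C7 drops to a single bond, and so does C8-C9. Does any carbon-carbon bond form or break? No: the carbon skeleton stays as it is drawn, and H2 is the one atom that changes its partner.

What is new in the product? C2 is now a terminal methylene end. C9 now bears four different groups, namely the former H2, the vinyl group, the phenyl ring and C8, so it is a stereocentre, drawn here in one configuration. The new double bond C7-C8 is drawn with C3 and C9 cis.

On geometries from B3LYP-D3(BJ)/def2-SVP throughout: electronic energies in the gas phase, with barriers from the reactant at its lowest located minimum. Between B3LYP-D3(BJ)/def2-SVP and B3LYP-D3(BJ)/def2-TZVP this step's barrier moves by +1.2 kcal/mol: from 40.8 kcal/mol to 42.0 kcal/mol. In its class, 502 steps computed alike, the same change comes to +1.4 kcal/mol in the median and to between +0.7 kcal/mol and +1.9 kcal/mol in eight of ten: this step lies inside that span. The barrier at B3LYP-D3(BJ)/def2-SVP with the class's median added came within 0.7 kcal/mol of the barrier at B3LYP-D3(BJ)/def2-TZVP in eight of ten or more of these steps: allow for as much on a next step of the class. This step's own sum, 42.2 kcal/mol, misses its barrier at B3LYP-D3(BJ)/def2-TZVP by 0.2 kcal/mol: within the allowance.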